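In `C#[C:1][CH:4](C)[OH:5].N=[C:2]=[O:9]>>C[CH:4]=[O:5].[H]/N=[C:2](/[OH:9])[C:1]#C`, where C1-C2 and H5-O9 have to be made and C4-C1 and O5-H5 have to be broken, how high is the barrier of this step, and what margin belongs on a further step of its class?

The class of this step gathers steps that start from two molecules, drawn from a public data set and recomputed at one level, in each of which, as here, a carbon-carbon bond forms, a hydrogen-oxygen bond forms, a carbon-carbon bond breaks, a hydrogen-oxygen bond breaks, a carbon-oxygen single bond becomes a double bond and a carbon-oxygen double bond becomes a single bond. For the class it counts which bonds change and which of them share an atom, nothing else in the molecules; no member has more than 10 non-hydrogen atoms.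

The alcohol partner is `C#[C:1][CH:4](C)[OH:5]`. Its carbon C4 bears a methyl group, one hydrogen, the hydroxyl oxygen O5 and C1, and C1 is the inner carbon of a terminal ethynyl group, joined by a triple bond to a carbon with one hydrogen. H5 is the hydroxyl hydrogen on O5. The other partner is isocyanic acid, whose central carbon C2 has one double bond to O9 and one to a nitrogen bearing a single hydrogen. O9 carries nothing beyond C2. At the saddle point C1, C2, O9, H5, O5 and C4 form a ring of six reacting atoms. C4-O5 rises to a double bond and C2-O9 drops to a single bond. The products are acetaldehyde, in which C4 now bears a double bond to O5 in place of its link to C1, and an imidic acid, in which C2 bears the ethynyl group through the new bond to C1 and a hydroxyl group made of O9 and the former H5, drawn with the hydrogen on nitrogen trans to O9.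

Measured from the separated molecules, the two barriers share one level, B3LYP-D3(BJ)/def2-SVP, which also gave geometries and harmonic frequencies; each gas counts as ideal, 1 atm, 298.15 K; in this class two molecules meet at the saddle point. Zero-point energy, thermal enthalpy and entropy all change on the way up; the first two changes, and minus the temperature times the third, make the electronic barrier a free energy of activation. A correction of +11.6 kcal/mol leads from this step's barrier of 42.7 kcal/mol in electronic energy to 54.3 kcal/mol in free energy. The entropy term alone comes to +12.8 kcal/mol: at the saddle point two molecules move as one unit, and free motion has turned into vibration. In the 109 steps counted for this class the median correction is +10.8 kcal/mol, four in five from +9.4 kcal/mol to +12.7 kcal/mol; this step's correction lies inside that range. With only the electronic barrier of a further step in hand: add 10.8 kcal/mol, keep 1.9 kcal/mol as margin; at least four of five counted steps lay inside. 42.7 kcal/mol plus 10.8 kcal/mol makes 53.5 kcal/mol; computed: 54.3 kcal/mol; the gap, 0.8 kcal/mol, lies inside the margin. On the same geometries the more reliable ωB97M-V/def2-TZVP gives this step an electronic barrier of 52.7 kcal/mol.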